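The step as drawn: `c1([C@H](c2ccc3c(c2O)nccc3)Nc2nccc(c2)C)[c:7]c(OC[CH:8]=[CH2:3])c(OC)cc1>>c12[c:7](c([C@H](c3c(c4ncccc4cc3)O)Nc3nccc(c3)C)ccc1OC)[CH2:3][CH:8]CO2`. C7 is the radical centre, a bare ring carbon with two neighbours in the ring. One neighbour carries the allyloxy group, and the next ring carbon beyond that holds the methoxy group. The other neighbour of C7 carries the chiral carbon, which holds a hydroxyquinoline and a nitrogen bearing a methylpyridine. Out from the oxygen the chain runs through a methylene to C8 and then to C3, the terminal alkene carbon. The new bond joins C3 to C7, so the chain closes back onto the aromatic ring. C3-C7 forms, C3-C8 becomes a single bond, and nothing breaks as drawn. In the product C3 is a ring methylene, and the radical centre sits on C8. As drawn, the step is a closure of a six-membered ring by an aryl radical onto an allyl group.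

How close have C3 and C7 come at the transition state, and how much has the alkene stretched there? The transition state has C3-C7 of length 2.33 Å at the transition state and a C3-C8 distance of 1.34 Å in the transition state. Beside that stands the reactant, with a C3-C8 distance of 1.32 Å at the reactant end. The product has C3-C7 at 1.51 Å at the path's end and a C3-C8 distance of 1.48 Å at the path's product end.

How large is the barrier, and where does the step finish? OrbMol v2 (a neural network potential) yielded energies and structures. For the energies, the scale is gas-phase free energy (low modes after Grimme, at 298 K and 1 atm), from the starting minimum. The ring closure needs an 8.4 kcal/mol barrier. The balance of the step is a -36.3 kcal/mol reaction energy, between the path's two minima. The path was traced from a single initial conformer. The potential approximates ωB97M-V/def2-TZVPD.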